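`COc1ccc(/[C:8]([CH3:7])=[CH:2]/[C:3](C)=[O:6])cc1`

The substituents of the reactant can be read straight off the drawing. C8 bears the methyl carbon C7 and a benzene ring with a methoxy group on the opposite ring position. C2 carries one hydrogen and links C8 to C3. C3 bears a second methyl group and the carbonyl oxygen O6. H7 is one of the three hydrogens on C7. The reaction as drawn is `COc1ccc(/[C:8]([CH3:7])=[CH:2]/[C:3](C)=[O:6])cc1>>COc1ccc([C:8](=[CH2:7])/[CH:2]=[C:3](/C)[OH:6])cc1`. The step drawn here, read from left to right, is a [1,5] sigmatropic shift of hydrogen from a methyl group, cis to the carbonyl group, to the oxygen of an enone or enal, giving a dienol.

H7-O6 forms and H7-C7 breaks. In the same step C7-C8 rises to a double bond, C8-C2 drops to a single bond, C2-C3 rises to a double bond and C3-O6 drops to a single bond. H7 thus passes from one end of the chain of C7, C8, C2, C3 and O6 to the other.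

The forecaster reasoned that the carbon-hydrogen bond of the methyl group would have to stretch before the oxygen could accept the hydrogen, and that this stretching would set the height of the barrier. The forecaster judged that the enone should lie below the dienol, so the transition state should come late and resemble the dienol. It expected the carbon-hydrogen bond to loosen first and the oxygen-hydrogen bond to complete afterward. Both changes should run in one continuous motion over a single hill, with no intermediate.

The calculation can now be followed along the path. The setting, unless another is named: electronic energy, B3LYP-D3(BJ)/def2-SVP, the gas phase, with a barrier measured from the minimum at the reactant end of the path. Bond orders are Wiberg bond orders in the IAO basis. The atom to look at is H7, with its bonds to C7 and O6. In the calculation, 2% into the stretch of the path in which the bonds change, the electronic energy at B3LYP-D3(BJ)/def2-SVP in the gas phase stands at 9.6 kcal/mol above the minimum at the reactant end of the path; H7-O6 is 1.80 Å long (bond order 0.06), H7-C7 is 1.10 Å long (0.87).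

Where does the transition state lie? The transition state is reached at 42% of the stretch of the path in which the bonds change. How high is that point? The calculation gives a barrier of 28.1 kcal/mol above the minimum at the reactant end of the path, in electronic energy at ωB97M-V/def2-TZVP//B3LYP-D3(BJ)/def2-SVP in the gas phase. Counted on the path itself, the climb comes out as a barrier of 26.0 kcal/mol above the minimum at the reactant end of the path, in electronic energy at B3LYP-D3(BJ)/def2-SVP in the gas phase. The blind forecast of 39.0 kcal/mol for the barrier in electronic energy above the minimum at the reactant end of the path at B3LYP-D3(BJ)/def2-SVP in the gas phase was 13.0 kcal/mol too high. As for the place of that point on the scale of bond change, the blind forecast that the transition state would be late does not hold: the two forming and breaking bonds have made 53% of their change in bond order at the transition state, on average: by that measure (under 40% early, over 60% late) it is central; where it lies on the way, in per cent of the stretch, is another measure.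

How do H7-C7 and H7-O6 stand against each other at the transition state? H7-C7 and H7-O6 are about equally far along at the transition state. H7-C7 has made half of its change by 40% of the stretch of the path in which the bonds change, and H7-O6 has made half of its change by 42% of that stretch. The blind forecast that H7-C7 would change before H7-O6 along the path stays open: the calculation does not settle it. On the overall course, the forecast that the path would run in one stage holds: along the path the bonds change in one stage.

The bonds to look at now are H7-C7 and H7-O6. 75% into the stretch of the path in which the bonds change, the electronic energy at B3LYP-D3(BJ)/def2-SVP in the gas phase stands at 17.2 kcal/mol above the minimum at the reactant end of the path; H7-O6 is 0.99 Å long (bond order 0.73), H7-C7 is 1.75 Å long (0.11). From the point at 75% of that stretch the energy has 6.1 kcal/mol yet to fall to the minimum at the product end of the path. The step has a reaction energy of 11.1 kcal/mol between the minima at the two ends of the path, in electronic energy at B3LYP-D3(BJ)/def2-SVP in the gas phase.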